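What happens, bond by bond, in the step `CO[C:1]1=[CH:3][CH2:7][CH2:8][CH:4]=[C:12]1C.O=C1OC(=O)[CH:2]=[CH:5]1>>CO[c:1]1[cH:3][cH:7][cH:8][cH:4][c:12]1C.O=C1OC(=O)[CH2:2][CH2:5]1`?

The bonds H7-C5 and H8-C2 have to be made, and the bonds H7-C7 and C8-H8 have to be broken. As drawn, from left to right, this step is a transfer of two hydrogens from a dihydroarene to an alkene, drawn as one step.

The dihydroarene `CO[C:1]1=[CH:3][CH2:7][CH2:8][CH:4]=[C:12]1C` is a six-membered carbon ring with two double bonds. Its ring runs C1, C3, C7, C8, C4, C12 and back to C1, with C1-C3 and C4-C12 drawn double. C1 carries a methoxy group, C12 a methyl group, and C3 and C4 one hydrogen each. C7 and C8 are neighbouring methylene carbons: C7 holds H7 and a second hydrogen, C8 holds H8 and a second hydrogen.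

The alkene `O=C1[CH:5]=[CH:2]C(=O)O1` is maleic anhydride, a five-membered ring of four carbons and one oxygen. Its double bond is C5-C2, and each of these two carbons carries one hydrogen and is bonded to a carbonyl carbon.

H7 passes from C7 to C5, and H8 passes from C8 to C2. On the product side, `CO[c:1]1[cH:3][cH:7][cH:8][cH:4][c:12]1C` is a benzene ring with the methoxy group on C1 and the methyl group on C12. C7 and C8 now carry one hydrogen each. C7-C8, C7-C3 and C8-C4 gain double-bond character, and C1-C3 and C4-C12 are now bonds of the benzene ring. The second product, `O=C1[CH2:5][CH2:2]C(=O)O1`, is succinic anhydride. In it C5-C2 drops to a single bond, and C5 and C2 are methylene carbons, C5 holding the former H7 and C2 holding the former H8.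

Electronic energies in the gas phase are used throughout; reaction energies are differences between the separate, relaxed molecules of the two sides; the two levels differ in how the energy is computed, not in the structures: the geometries are those of B3LYP-D3(BJ)/def2-SVP. The reaction energy of this step is -37.3 kcal/mol at M06-2X/def2-TZVP, -36.6 kcal/mol at ωB97M-V/def2-TZVP, a shift of +0.7 kcal/mol. Within the class, over 50 counted steps, the same change of level shifts the reaction energy by +0.6 kcal/mol in the median, by +0.4 kcal/mol to +0.9 kcal/mol in eight of ten; this step, one of those counted, lies inside that span. With a further step of this class in hand, the class's rule gives that step's reaction energy at ωB97M-V/def2-TZVP as the one at M06-2X/def2-TZVP plus 0.6 kcal/mol, allowing 0.3 kcal/mol (how far that span reaches from its median); the margin tells how well the one level can stand in for the other in this class, not how accurate either is. Applied to this step, the rule turns -37.3 kcal/mol into -36.7 kcal/mol (plus 0.6 kcal/mol), against -36.6 kcal/mol at ωB97M-V/def2-TZVP, 0.1 kcal/mol away, inside the margin; without the median shift the two values lie 0.7 kcal/mol apart.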